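Start with the reaction as drawn, and look at what sits on its reacting atoms: `Brc1ccc([NH2+:7][BH3-:9])cc1.C[C:3](C(F)(F)F)=[O:6]>>Brc1ccc([NH:7][BH2:9])cc1.C[C@H:3](C(F)(F)F)[OH:6]`. The step drawn here, read from left to right, is a transfer of two hydrogens from an amine borane to a carbonyl group.

What does the left side hold? You have the amine borane `[BH3-:9][NH2+:7]c1ccc(Br)cc1` and the ketone `C[C:3](=[O:6])C(F)(F)F`. In the amine borane, N7 carries a six-membered aromatic ring with bromine in the para position, H7, a second hydrogen and B9, and you can read a formal positive charge on it. B9 carries H9, two further hydrogens and N7, and it has a formal negative charge. In the ketone, the carbonyl carbon C3 carries a methyl group and a trifluoromethyl group, and the carbonyl oxygen O6 is bonded to C3 alone.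

Which hydrogen goes where? H7 is the hydrogen on nitrogen: H7-N7 breaks and H7-O6 forms. H9 is the hydrogen on boron: B9-H9 breaks and H9-C3 forms. Each hydrogen therefore passes from the amine borane to one end of the carbonyl group, and you see nitrogen's hydrogen on oxygen and boron's hydrogen on carbon. What happens to the carbonyl group itself? C3-O6 drops to a single bond.

What stands on the right? In `C[C@@H:3]([OH:6])C(F)(F)F`, C3 now bears the former H9 beside its methyl group, its trifluoromethyl group and O6, and it is drawn as a stereocentre with one configuration. O6 bears the former H7. In `[BH2:9][NH:7]c1ccc(Br)cc1`, no atom has a formal charge: N7 bears the ring, one hydrogen and B9, and B9 bears two hydrogens.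

Both barriers are electronic energies in the gas phase, counted from the complex of the two partners, on geometries from B3LYP-D3(BJ)/def2-SVP. A complex of the two molecules lies 14.2 kcal/mol below them at B3LYP-D3(BJ)/def2-SVP, and the saddle point 7.6 kcal/mol below them: counted from the separated molecules the barrier would be negative, so the barriers here count from the complex. Keep basis-set superposition in mind: with a double-zeta basis, partners that sit close use each other's basis functions, so the complex and the saddle point both come out a few kcal/mol too low relative to the separated molecules. Between B3LYP-D3(BJ)/def2-SVP and ωB97M-V/def2-TZVP this step's barrier moves by +4.4 kcal/mol: from 6.6 kcal/mol to 11.0 kcal/mol. Of its class 155 steps are computed alike: for them that move has a median of +3.4 kcal/mol, and eight of ten lie between +2.4 kcal/mol and +4.3 kcal/mol: this step lies over the upper end of that span. In eight of ten or more of these steps the class's median, added to the barrier at B3LYP-D3(BJ)/def2-SVP, gave the barrier at ωB97M-V/def2-TZVP to within 1.0 kcal/mol: on a next step of the class computed alike allow for that much. For this step too the sum came within the allowance: 10.0 kcal/mol, 1.0 kcal/mol from its barrier at ωB97M-V/def2-TZVP; that allowance is the span's longer side: a step can lie beyond the nearer end of the span and within the allowance; without the median added the miss is 4.4 kcal/mol; this step is one of the 155 steps counted.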